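`C[c:3]1[n:8][n:4][n:2](-c2ccccc2[N+](=O)[O-])[n:1]1>>C[C:3]#[N+:1][N-:2]c1ccccc1[N+](=O)[O-].[N:8]#[N:4]`

`CCOc1ccccc1-[n:2]1[n:4][n:8][c:3](C)[n:1]1>>CCOc1ccccc1[N-:2][N+:1]#[C:3]C.[N:4]#[N:8]`

The two reactions drawn here belong to one class: read from left to right, each is a loss of dinitrogen from a 2-substituted tetrazole to a nitrile imine.

Both the nitro member and the ethoxy member are built on the same core: a five-membered tetrazole ring of one carbon and four nitrogens, running C3, N8, N4, N2, N1 and back to C3, with a methyl group on C3 and a benzene ring on N2. In each member the same two ring bonds break, C3-N8 and N2-N4, and the drawing has no bond forming between atoms that were apart. The ring thus opens at two places and splits into two fragments. N8 and N4 leave as a pair, and N4-N8, a ring bond in the reactant, is the triple bond of dinitrogen in the product. The other three ring atoms remain as a chain of C3, N1 and N2. In that chain C3-N1 is drawn as a triple bond, with a formal positive charge on N1 and a formal negative charge on N2. The one group that differs is the substituent on the benzene ring: a nitro group in the nitro member, an ethoxy group in the ethoxy member. In both members it stands ortho, on the ring carbon next to the carbon that carries N2. This places it further off from the reacting atoms, on a carbon that keeps all its bonds, two carbons away from N2. The products of each member are dinitrogen and a nitrile imine that still bears its ortho group on the benzene ring.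

The kind of energy and the level stay the same throughout: electronic energy, at B3LYP-D3(BJ)/def2-SVP; at 1.0 kcal/mol or less a gap counts as too close to call; both media use one set of geometries, optimised in the gas phase; a barrier means, for both members, the height above the reactant at its lowest located minimum.

The nitro member comes to a barrier of 33.7 kcal/mol in the gas phase, the ethoxy member to one of 38.2 kcal/mol; between the two lies a gap of 4.5 kcal/mol, the nitro member being the lower.

In a conductor-like polarizable continuum model of acetonitrile the calculation gives 36.0 kcal/mol for the nitro member and 40.4 kcal/mol for the ethoxy member; the nitro member's is the lower by 4.4 kcal/mol.

Between the gas phase and the conductor-like model of acetonitrile the two barriers move by +2.3 kcal/mol (the nitro member) and +2.2 kcal/mol (the ethoxy member); with its sign, as the ethoxy member's barrier less the nitro member's, the gap reads +4.5 kcal/mol and then +4.4 kcal/mol: a move of 0.1 kcal/mol.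

Among 46 counted pairs that 46 reactions of the class form, a single barrier moves by a median of 3.0 kcal/mol, the gap of a pair by a median of 0.4 kcal/mol, signs left aside; eight of ten gaps stay within 1.3 kcal/mol; 30 of the pairs have a gap that is called in the gas phase: in the conductor-like model of acetonitrile the order is kept in 24 of these, turned round in none and too close to call in 6; this pair is among those counted.

Where a further pair of the class comes in, the gap in the conductor-like model of acetonitrile is estimated as the gap in the gas phase, plus or minus 1.3 kcal/mol in eight cases of ten; against a gap's 0.4 kcal/mol, a barrier's own median move is 3.0 kcal/mol: twice as much or more; these numbers leave aside how near the continuum model comes to the truth.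

With 0.1 kcal/mol, the move of this pair's gap lies within the allowance of 1.3 kcal/mol; the nitro member has the lower barrier in the gas phase and in the conductor-like model of acetonitrile alike: the order holds.

How often such an estimate holds was counted on some computed cases of the class; for further cases it may hold less often.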